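Start with what the drawing shows you: `[CH3:1][OH:7].N#Cc1cccc([CH:8]=[O:4])c1>>[CH2:1]=[O:7].N#Cc1cccc([CH2:8][OH:4])c1`. On the left, C1 carries H1 and is joined to O7, and O7 carries H7. In the other molecule, C8 is doubly bonded to O4 and sits on a ring, and that ring has a cyano group in the meta position to C8. Which bonds must change? H1-C8 and H7-O4 form, while H1-C1 and O7-H7 break. C1-O7 rises to a double bond, and C8-O4 drops to a single bond. The step drawn here, read from left to right, is an uncatalysed transfer of two hydrogens from an alcohol to a carbonyl group.

What would you forecast from these structures alone? The forecaster reasoned that with no catalyst the exchange would run through a single cyclic event. The forecaster argued that the carbonyl compound formed at C1 would be less stable than the conjugated carbonyl at C8. Such an uphill step should have a late transition state. It reasoned that H7 should move easily and that its advance would push electron density onto C1. The forecaster concluded that O7-H7 would change earlier than H1-C1, and that H1-C1 would be the difficult motion. The forecaster thought that moving H1 between two neutral molecules with no catalyst would be costly.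

Now let us walk along the path. The setting, unless another is named: electronic energy, B3LYP-D3(BJ)/def2-SVP, the gas phase, with a barrier measured from the complex of the two partners. The bond orders are of Wiberg's kind, in the IAO basis. Keep your eye on H1 and H7. 5% of the way along the stretch of the path in which the bonds change, the electronic energy at B3LYP-D3(BJ)/def2-SVP in the gas phase lies 13.9 kcal/mol above the complex of the two partners; H1-C8 measures 1.89 Å (bond order 0.06), H7-O4 measures 1.59 Å (0.11), H1-C1 measures 1.11 Å (0.89), O7-H7 measures 0.98 Å (0.76).

How many stages does the path take? The blind forecast that the path would run in one stage holds: the path runs in one stage. Where does the transition state lie? The transition state is reached at 48% of the stretch of the path in which the bonds change. The blind forecast that the transition state would be late does not hold: the four forming and breaking bonds have made 53% of their change in bond order at the transition state, on average: by that measure (under 40% early, over 60% late) it is central; where it lies on the way, in per cent of the stretch, is another measure.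

What about each hydrogen on its own at that point? H7-O4 and O7-H7 are about equally far along at the transition state, and H1-C1 and H1-C8 are about equally far along at the transition state. Do the bonds change together or one after the other? Along the path H7-O4 and H1-C8 change together. On the sequence of the two breaking bonds, the blind forecast that O7-H7 would change before H1-C1 along the path stays open: the calculation does not settle it.

How high is the climb? The calculation gives a 38.5 kcal/mol barrier at ωB97M-V/def2-TZVP//B3LYP-D3(BJ)/def2-SVP in the gas phase, in electronic energy, above the complex of the two partners. Beside it stands a 35.1 kcal/mol barrier at B3LYP-D3(BJ)/def2-SVP in the gas phase, in electronic energy, above the complex of the two partners. The blind forecast of 36.0 kcal/mol for the barrier in electronic energy above the complex of the two partners at B3LYP-D3(BJ)/def2-SVP in the gas phase was 0.9 kcal/mol too high, which counts as a hit.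

Now return to H1 and H7. 97% of the way along the stretch of the path in which the bonds change, the electronic energy at B3LYP-D3(BJ)/def2-SVP in the gas phase lies 19.2 kcal/mol above the complex of the two partners; H1-C8 measures 1.12 Å (bond order 0.87), H7-O4 measures 0.98 Å (0.77), H1-C1 measures 1.93 Å (0.06), O7-H7 measures 1.65 Å (0.10). The path goes on beyond the point at 97% of that stretch: the energy there is still 10.6 kcal/mol above the minimum at the product end of the path. The step has an 8.6 kcal/mol reaction energy at B3LYP-D3(BJ)/def2-SVP in the gas phase, in electronic energy, between the minima at the two ends of the path.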